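The 1,3-dioxolan-2-yl member: `C[C:4](=[O:3])[C:5](C1OCCO1)=[C:1]=[O:9].C[CH:2]=[O:10]>>C[C:4]1=[C:5](C2OCCO2)[C:1](=[O:9])[O:10][C@@H:2](C)[O:3]1`

The acetoxymethyl member: `CC(=O)OC[C:5](=[C:1]=[O:9])[C:4](C)=[O:3].C[CH:2]=[O:10]>>CC(=O)OC[C:5]1=[C:4](C)[O:3][C@@H:2](C)[O:10][C:1]1=[O:9]`

The two reactions shown share their class: either one, taken from left to right as drawn, is a [4+2] cycloaddition of an alpha-oxoketene with a carbonyl compound to a 1,3-dioxin-4-one.

Single change between the two: the group on C5, a 1,3-dioxolan-2-yl ring in the 1,3-dioxolan-2-yl member, an acetoxymethyl chain in the acetoxymethyl member. Left-hand side, both members: two molecules, an alpha-oxoketene and acetaldehyde. In the alpha-oxoketene, C5 is double-bonded to C1, C1 is double-bonded to O9, and C5 also carries the ketone carbon C4 with its oxygen O3. Acetaldehyde brings C2, double-bonded to O10. Right-hand side: one molecule, built on a six-membered ring that runs C4, C5, C1, O10, C2, O3. New on this side are two bonds, O3-C2 and C1-O10. No pair of atoms loses its bond outright. O3-C4, C5-C1 and C2-O10 each drop to a single bond, and C4-C5 rises to a double bond. The changed group stands directly on C5 on both sides, so it sits on an atom whose bonds change. On the right-hand side, C5 is a ring atom. The 1,3-dioxolan-2-yl group is attached through the ring carbon between its two oxygens, the acetoxymethyl group through its methylene carbon, which carries the ester oxygen.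

Reaction energies are ranked with their signs, the more negative being the lower, and not ranked at 1.0 kcal/mol or less apart; the four numbers rest on the structures optimised at B3LYP-D3(BJ)/def2-SVP, on which the harmonic frequencies are computed at the same level; one definition serves both members: right-hand side less left-hand side, taken between the separate, relaxed molecules of the two sides; the level B3LYP-D3(BJ)/def2-SVP and the gas phase are common to the four reaction energies; in the free energies the temperature is 298.15 K and each molecule is an ideal gas at 1 atm; where two molecules become one, the free motion of two is traded for vibration in one, and the entropy so lost puts the reaction energy in free energy above the electronic one.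

In electronic energy the 1,3-dioxolan-2-yl member shows a reaction energy of -34.6 kcal/mol, the acetoxymethyl member one of -34.1 kcal/mol; the two differ by 0.5 kcal/mol: too close to call.

The 1,3-dioxolan-2-yl member's reaction energy in free energy amounts to -15.7 kcal/mol, the acetoxymethyl member's to -14.5 kcal/mol; the difference comes to 1.2 kcal/mol, and the lower value belongs to the 1,3-dioxolan-2-yl member.

The difference, the acetoxymethyl member's reaction energy less the 1,3-dioxolan-2-yl member's, is what a formal exchange would cost or give: the acetoxymethyl member's reaction forwards together with the 1,3-dioxolan-2-yl member's backwards.

As the kind of energy changes, the 1,3-dioxolan-2-yl member's reaction energy shifts by +18.9 kcal/mol, the acetoxymethyl member's by +19.6 kcal/mol; with its sign, the difference is +0.5 kcal/mol before and +1.2 kcal/mol after the change, 0.7 kcal/mol apart.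

The count for this class covers 824 pairs built from 468 reactions: signs aside, the median is 19.7 kcal/mol for a reaction energy's shift and 0.4 kcal/mol for a difference's change, and 0.8 kcal/mol bounds the change in eight pairs out of ten; a lower member can be named in electronic energy in 551 pairs: in free energy the same member is lower in 498, the other in 3, and the call is too close in 50; the pairs counted for the class include this pair.

For one more pair from the class, take the difference in free energy to be its value in electronic energy: within 0.8 kcal/mol of that value eight times out of ten; of the 551 ranked pairs the ranking survives in 498; one reaction energy alone shifts by 19.7 kcal/mol in the median, at least double the 0.4 kcal/mol of a difference; agreement between the two settings is counted; the accuracy of the harmonic treatment is a separate matter.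

For this pair the rule is off by 0.7 kcal/mol, a miss within the 0.8 kcal/mol that covers eight pairs in ten; and a ranking is possible in free energy (the 1,3-dioxolan-2-yl member lower) but not in electronic energy.

How often such an estimate holds was counted on some computed cases of the class; for further cases it may hold less often.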